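In `C[O:6][C@@:4]1(C[N+](=O)[O-])[N:3]=[N:7]1`, the ring carbon C4 carries two groups besides its two ring nitrogens: a methoxy group, attached through O6, and a nitromethyl group, attached through its methylene carbon. C4 has four single bonds and bears no hydrogen. The ring has three members, C4, N3 and N7, and N3 and N7 are joined by a double bond. The methylene carbon stands between C4 and the nitro group, whose nitrogen carries a formal positive charge and one of whose oxygens carries a formal negative charge; these two charges cancel, and the molecule is neutral as drawn. The reaction as drawn is `C[O:6][C@@:4]1(C[N+](=O)[O-])[N:3]=[N:7]1>>C[O:6][C:4]C[N+](=O)[O-].[N:3]#[N:7]`. The step drawn here, read from left to right, is a loss of dinitrogen from a diazirine to a carbene. One molecule enters and two leave. Two bonds break, C4-N3 and C4-N7; these are the two ring bonds at C4, so the ring opens and C4 parts from both nitrogens. N3 and N7 leave as one unit, and the N3-N7 link, double in the ring, is triple in the dinitrogen `N#N`, which holds no other atoms. The carbene `C[O:6][C:4]C[N+](=O)[O-]` keeps the methoxy group and the nitromethyl group on C4, which now has these two neighbours alone and two bonds in all. The nitro group is drawn the same on both sides, with its formal charges in place, and the methyl group on O6 is untouched.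

Counted from the reactant at its lowest located minimum: electronic energies, gas phase, geometries from B3LYP-D3(BJ)/def2-SVP throughout. This step's barrier is 26.1 kcal/mol at B3LYP-D3(BJ)/def2-SVP and 28.8 kcal/mol at ωB97M-V/def2-TZVP: it moves by +2.7 kcal/mol. For that change the class's median is +1.5 kcal/mol over 53 steps computed alike; eight of ten lie between -0.2 kcal/mol and +2.6 kcal/mol; this step lies over the upper end of that span. For a next step of this class computed alike: add the class's median to the barrier at B3LYP-D3(BJ)/def2-SVP and allow for 1.7 kcal/mol: in eight of ten or more of these steps the sum lay that near the barrier at ωB97M-V/def2-TZVP. For this step too the sum came within the allowance: 27.6 kcal/mol, 1.2 kcal/mol from its barrier at ωB97M-V/def2-TZVP; that allowance is the span's longer side: a step can lie beyond the nearer end of the span and within the allowance; without the median added the miss is 2.7 kcal/mol; this step is one of the 53 steps counted.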